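Let us read the starting molecule together, `C[C@H:8](O)[N+:9]([O-:4])=[CH2:5]`. What sits on the reacting atoms? C8 carries a methyl group, a hydroxyl group and a hydrogen, and it is bonded to N9. N9 bears a formal positive charge and has three partners: C8, the methylene carbon C5 through a double bond, and O4, which bears the formal negative charge. You can see that O4 and C8 are both attached to N9, and are themselves unconnected.

Now look at the product, `C[CH:8](O)[O:4][N:9]=[CH2:5]`. What has happened? C8 keeps its methyl and hydroxyl groups, but it is attached to O4. The C8-O4 bond forms and the C8-N9 bond breaks, all in the same step. The carbon group has moved from nitrogen to the neighbouring oxygen, the formal charges are gone, and O4 stands between C8 and N9. The methylene carbon C5 is drawn with a double bond to N9 on both sides.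

The saddle point and the minima on both sides of it were optimised at B3LYP-D3(BJ)/def2-SVP, and every other level is a single point on those geometries. How high is the barrier for this shift, and how far does the number depend on the level you name with it? One convention comes before any energy: energies are given in electronic energy at B3LYP-D3(BJ)/def2-SVP in the gas phase, unless something else is named, and a barrier is counted from the minimum at the reactant end of the path.

For the climb itself, the barrier in electronic energy above the minimum at the reactant end of the path in the gas phase, always with the saddle point and the minima on both sides as optimised at B3LYP-D3(BJ)/def2-SVP, comes to 59.4 kcal/mol at B3LYP-D3(BJ)/def2-SVP, 59.1 kcal/mol at B3LYP/def2-SVP and 58.5 kcal/mol at ωB97M-V/def2-TZVP.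

What of the reaction energy? The geometry's own level gives a reaction energy in electronic energy between the minima at the two ends of the path at B3LYP-D3(BJ)/def2-SVP in the gas phase that comes to -6.8 kcal/mol. Next you have a reaction energy in electronic energy between the minima at the two ends of the path at B3LYP/def2-SVP//B3LYP-D3(BJ)/def2-SVP in the gas phase that comes to -8.1 kcal/mol. The remaining level yields a reaction energy in electronic energy between the minima at the two ends of the path at ωB97M-V/def2-TZVP//B3LYP-D3(BJ)/def2-SVP in the gas phase that comes to -10.3 kcal/mol.

Now set each barrier against that of the geometry's own level. In electronic energy in the gas phase, the change from B3LYP-D3(BJ)/def2-SVP to B3LYP/def2-SVP//B3LYP-D3(BJ)/def2-SVP moves the barrier, counted from the minimum at the reactant end of the path, by 0.4 kcal/mol, which counts as about the same. In electronic energy in the gas phase, the change from B3LYP-D3(BJ)/def2-SVP to ωB97M-V/def2-TZVP//B3LYP-D3(BJ)/def2-SVP moves the barrier, counted from the minimum at the reactant end of the path, by 0.9 kcal/mol, which counts as about the same.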